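I begin with the drawing: `COC(OC)[C:6]#[N+:9][CH-:3][C:5](C(F)(F)F)=[CH2:4]>>COC(OC)[C:6]1=[N:9][CH:3]=[C:5](C(F)(F)F)[CH2:4]1`. C6 carries a carbon with two methoxy groups. C4 is a methylene end with two hydrogens. Its neighbour C5 carries the trifluoromethyl group. C3 holds one hydrogen and the formal negative charge. N9 holds the formal positive charge and lies between C6 and C3, so the chain C6, N9, C3, C5, C4 can close on itself.

As drawn, from left to right, this step is a 1,5-electrocyclisation of a C-vinyl nitrile ylide.

What has to change? C6-C4 forms. No bond breaks. C3-C5 rises to a double bond. C5-C4 drops to a single bond. C6-N9 is drawn triple on the left and double on the right. The product as drawn carries no formal charges and has a five-membered ring.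

That leaves me with open questions. Does the path pass through an intermediate? How close are the two ends at the saddle point? How far has the new bond come there? What do the other bonds look like at that moment?

I settle my terms: charges are IAO charges and bond orders are Wiberg bond orders in the IAO basis, at B3LYP-D3(BJ)/def2-SVP.

I take the path itself now. The path runs in one stage. The saddle point has a single imaginary frequency of 383i cm-1.

Now the distance. The optimised structure has C6-C4 at 2.41 Å at the transition state, on the way to C6-C4 at 1.51 Å at the product end of the path. The new bond stands at a bond order of 0.32 for C6-C4 at the transition state, and C6-C4 has covered 26% of the way to its product bond order. This is an early transition state.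

What about the rest of the chain? On the carbon side I find a bond order of 1.30 for C3-C5 at the transition state and a bond order of 1.55 for C5-C4. Around the nitrogen I find a bond order of 1.93 for C6-N9 and a bond order of 1.40 for C3-N9.

What happens to the charges on the two closing ends? I compare each atom with itself. On one end I set C6 with a charge of -0.05 e at the reactant end of the path beside C6 with a charge of 0.03 e at the transition state. On the other end I set C4 with a charge of -0.28 e at the reactant end of the path beside C4 with a charge of -0.31 e at the transition state.

How high is the climb? Here the level is ωB97M-V/def2-TZVP//B3LYP-D3(BJ)/def2-SVP in the gas phase, energies are told in electronic energy and a barrier is measured from the minimum at the reactant end of the path, save where something else is named. The calculation puts the step at a barrier of 11.3 kcal/mol at ωB97M-V/def2-TZVP//B3LYP-D3(BJ)/def2-SVP in the gas phase, in electronic energy, above the minimum at the reactant end of the path.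

Does a continuum around the molecule move that climb? I try the polar case. At B3LYP-D3(BJ)/def2-SVP, in electronic energy, the SMD (solvation model based on density) continuum model of acetonitrile in place of the gas phase moves the barrier, counted from the reactant at its lowest located minimum, by 0.1 kcal/mol: the two values count as about the same.

Where does the step end? The closed ring comes out at a reaction energy of -50.5 kcal/mol at ωB97M-V/def2-TZVP//B3LYP-D3(BJ)/def2-SVP in the gas phase, in electronic energy, between the minima at the two ends of the path.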